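`CCC(=O)[C:4](/[CH:2]=[N:1]/C)=[CH:6]/[O:7][SiH:5](C)C`

The bond to make is N1-Si5 and the bond to break is O7-Si5, in this step: `CCC(=O)[C:4](/[CH:2]=[N:1]/C)=[CH:6]/[O:7][SiH:5](C)C>>CCC(=O)/[C:4](=[CH:2]/[N:1](C)[SiH:5](C)C)[CH:6]=[O:7]`. The step drawn here, read from left to right, is a 1,5-shift of a silyl group from oxygen to nitrogen. On the left, C4 carries a propanoyl group through its ketone carbon, is singly bonded to C2 and is doubly bonded to C6. C2 is an imine carbon with one hydrogen, doubly bonded to N1, and N1 carries a methyl group. C6 also has one hydrogen and is singly bonded to O7, which holds the silicon. The left side is an imine and a silyl enol ether that share C4. Si5 bears one hydrogen and two methyl groups. The atoms between the two ends of the shift run N1, C2, C4, C6, O7. On the right, Si5 is bonded to N1, which has three single bonds: to C2, to its methyl group and to the silicon. N1-C2 drops to a single bond, and C4 has its double bond to C2. The right side is an enamine with silicon on its nitrogen. C6-O7 rises to a double bond and C4-C6 drops to a single bond, and C6 ends up as an aldehyde carbon on C4. The comparison is of electronic energies in the gas phase; the geometries come from B3LYP-D3(BJ)/def2-SVP and stay the same at both levels; each reaction energy is taken between the reactant and the product, each at its lowest located minimum. This step's reaction energy is -0.8 kcal/mol at M06-2X/def2-TZVP and -2.0 kcal/mol at ωB97M-V/def2-TZVP; the shift is -1.2 kcal/mol. In this class, with 66 steps counted, the shift has a median of -1.4 kcal/mol, eight of ten from -2.1 kcal/mol to -0.7 kcal/mol; this step is among those counted and lies inside that span. Given a further step of the class, the reaction energy at ωB97M-V/def2-TZVP is estimated as the one at M06-2X/def2-TZVP less 1.4 kcal/mol, with a margin of 0.7 kcal/mol (how far the span above reaches from its median); it is the shift's spread that the margin measures: how near either level comes to the true value is another matter. For this step the rule yields -0.8 kcal/mol less 1.4 kcal/mol, that is -2.2 kcal/mol; at ωB97M-V/def2-TZVP the calculation gives -2.0 kcal/mol, a gap of 0.2 kcal/mol, inside the margin.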